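`CC(=O)[N-:4][N+:2](C)=[CH2:9].CC(=O)O[CH:7]=[CH2:3]`

Let us start with what sits on the reacting atoms. In the first molecule N4 carries an acetyl group and a formal negative charge, and its neighbour N2 carries a methyl group, a formal positive charge and a double bond to the methylene C9. In the second molecule C7 carries an acetoxy group through oxygen, and its double bond runs to the methylene C3. On the board we write `CC(=O)[N-:4][N+:2](C)=[CH2:9].CC(=O)O[CH:7]=[CH2:3]>>CC(=O)O[C@@H:7]1[CH2:9][N:2](C)[N:4](C(C)=O)[CH2:3]1`. As drawn, from left to right, this step is a 1,3-dipolar cycloaddition of an azomethine imine to an alkene. The new bonds are C9-C7 and N4-C3, while C9-N2 and C7-C3 each drop to a single bond. The drawn product carries a five-membered ring with two adjacent nitrogens.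

How high should this climb be? The forecaster expected an azomethine imine locked in no ring to be reactive. It reasoned that the acetyl group on N4 would make disturbing the delocalised charge there costly. The forecaster judged the alkene partner to be only moderately activated. For the overall energy, the forecaster reasoned that two pi bonds would become two sigma bonds in a ring that should cost little. It expected the lost conjugation in both partners to cost something, and it expected a clearly exothermic result.

Energies are given in electronic energy at ωB97M-V/def2-TZVP//B3LYP-D3(BJ)/def2-SVP in the gas phase, unless something else is named, and a barrier is counted from the separated molecules. The transition state computed for this step is the exo one. For the saddle point we find a 12.8 kcal/mol barrier in electronic energy above the separated molecules at ωB97M-V/def2-TZVP//B3LYP-D3(BJ)/def2-SVP in the gas phase. The blind forecast of 19.0 kcal/mol for the barrier in electronic energy above the separated molecules at ωB97M-V/def2-TZVP//B3LYP-D3(BJ)/def2-SVP in the gas phase was 6.2 kcal/mol too high.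

Now we walk through the kinds of energy. Next on the board stands a 14.0 kcal/mol barrier in electronic energy with zero-point energy above the separated molecules at ωB97M-V/def2-TZVP//B3LYP-D3(BJ)/def2-SVP in the gas phase. The enthalpy of activation is the heat content of the saddle point minus that of the reactants, with vibrational and thermal terms included at constant pressure. For that quantity we write a 13.5 kcal/mol barrier in enthalpy above the separated molecules at ωB97M-V/def2-TZVP//B3LYP-D3(BJ)/def2-SVP in the gas phase. Then the calculation has a 27.1 kcal/mol barrier in free energy (harmonic, 1 atm) above the separated molecules at ωB97M-V/def2-TZVP//B3LYP-D3(BJ)/def2-SVP in the gas phase. The low modes are our next item, and for them we note a 27.8 kcal/mol barrier in free energy (low modes after Grimme, 1 atm) above the separated molecules at ωB97M-V/def2-TZVP//B3LYP-D3(BJ)/def2-SVP in the gas phase. Then comes the standard state, where we write a 25.2 kcal/mol barrier in free energy (harmonic, 1 M) above the separated molecules at ωB97M-V/def2-TZVP//B3LYP-D3(BJ)/def2-SVP in the gas phase. Beside it stands a 25.9 kcal/mol barrier in free energy (low modes after Grimme, 1 M) above the separated molecules at ωB97M-V/def2-TZVP//B3LYP-D3(BJ)/def2-SVP in the gas phase.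

Where does the step lead? The path ends in the ring, and we find a -39.7 kcal/mol reaction energy in electronic energy between the minima at the two ends of the path at B3LYP-D3(BJ)/def2-SVP in the gas phase. Its partner on the board is a -43.5 kcal/mol reaction energy in electronic energy between the minima at the two ends of the path at ωB97M-V/def2-TZVP//B3LYP-D3(BJ)/def2-SVP in the gas phase. The remaining figure for the step is a -50.6 kcal/mol reaction energy in electronic energy between the separate, relaxed molecules of the two sides at ωB97M-V/def2-TZVP//B3LYP-D3(BJ)/def2-SVP in the gas phase. The blind forecast of -32.0 kcal/mol for the reaction energy in electronic energy between the separate, relaxed molecules of the two sides at ωB97M-V/def2-TZVP//B3LYP-D3(BJ)/def2-SVP in the gas phase was 18.6 kcal/mol too high.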